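Bonds to make in `[CH:7]#[N+:2][CH2-:8].C[C:6](C)=[N:4]C(F)(F)F>>C[C:6]1(C)[CH:7]=[N:2][CH2:8][N:4]1C(F)(F)F`: C7-C6 and C8-N4. No bond breaks as drawn, N2-C7 drops from a triple to a double bond, and C6-N4 drops to a single bond. As drawn, from left to right, this step is a 1,3-dipolar cycloaddition of a nitrile ylide to an imine. Partner A is `[CH:7]#[N+:2][CH2-:8]`, which bears N2, C7 and C8, and partner B is `C[C:6](C)=[N:4]C(F)(F)F`, which bears N4 and C6.

Now a look at what sits where. In partner A, N2 stands between C7 and C8. C7 has one hydrogen and C8 has two. In partner B, C6 carries two methyl groups and N4 carries the trifluoromethyl group. Each carbon of partner A has to reach one atom of partner B: C7 goes to C6, C8 goes to N4. The product has a five-membered ring.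

Open points to work through in order. Which partner gives electrons to which? Do the two new bonds grow at one pace, or does one run ahead? Is there an intermediate on the way? Where between the two ends does the saddle point lie? And how high is it?

Charges are IAO charges and bond orders are Wiberg bond orders in the IAO basis, at B3LYP-D3(BJ)/def2-SVP.

Electrons come up next. For the frontier orbitals, the gap from the HOMO of partner A to the LUMO of partner B at B3LYP-D3(BJ)/def2-SVP, 4.6 eV, is smaller than the gap from the HOMO of partner B to the LUMO of partner A at B3LYP-D3(BJ)/def2-SVP, 7.3 eV. Turning to charge flow, partner A has given up 0.26 e of charge at the transition state, and partner B has taken up 0.26 e of charge at the transition state. Atom by atom, the carbon of the first new bond shows -0.24 e on C7 at the reactant end of the path and then -0.09 e on C7 at the transition state. On the partner B side, the nitrogen shows -0.35 e on N4 at the reactant end of the path and then -0.43 e on N4 at the transition state.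

Next, the geometry of the saddle point. The optimised structure has C7-C6 at 2.14 Å and C8-N4 at 2.61 Å, and the product has a C7-C6 distance of 1.52 Å at the product end of the path and a C8-N4 distance of 1.48 Å.

Which of the new bonds has come further? The bond order of C7-C6 at the transition state, 0.35, is larger than that of C8-N4, 0.15. In terms of progress, C7-C6 stands at 36% of its change in bond order at the transition state, and C8-N4 stands at 15% of its change in bond order. Along the path C7-C6 changes before C8-N4. The bonds already present show a bond order of 1.49 for C6-N4 at the transition state and a bond order of 1.58 for N2-C8.

That leaves the shape of the path. The path has a single stage, and the saddle point is early.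

Then the height of the climb. Unless something else is named, an energy here is an electronic energy at ωB97M-V/def2-TZVP on geometries from B3LYP-D3(BJ)/def2-SVP in the gas phase, and a barrier is counted from the complex of the two partners. The calculation gives an 8.3 kcal/mol barrier in electronic energy above the complex of the two partners at ωB97M-V/def2-TZVP//B3LYP-D3(BJ)/def2-SVP in the gas phase.

What does it cost to bend each partner into shape? The electronic distortion energy of partner B at B3LYP-D3(BJ)/def2-SVP in the gas phase, 9.5 kcal/mol, is larger than that of partner A, 8.3 kcal/mol. Set beside those costs stands an electronic interaction energy of -18.9 kcal/mol between the two distorted partners at the transition state at B3LYP-D3(BJ)/def2-SVP in the gas phase.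

Where does the step end? Past the saddle point comes a -60.5 kcal/mol reaction energy in electronic energy between the minima at the two ends of the path at ωB97M-V/def2-TZVP//B3LYP-D3(BJ)/def2-SVP in the gas phase.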